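`C[C:4](=[O:7])[N:2](C)[SiH2:6]c1ccccc1`

Bonds to make and break: Si6-O7 forms and Si6-N2 breaks, in `C[C:4](=[O:7])[N:2](C)[SiH2:6]c1ccccc1>>C/[C:4]([O:7][SiH2:6]c1ccccc1)=[N:2]\C`. The step drawn here, read from left to right, is a 1,3-shift of a silyl group from nitrogen to oxygen. Notes on the left side. The reactant is a neutral tertiary amide with silicon on its nitrogen. C4 is the carbonyl carbon: it has a double bond to O7, a single bond to N2, and a methyl group. N2 has three single bonds, to C4, to Si6 and to a methyl group, and carries no hydrogen. Si6 has four single bonds: one to N2, one to a phenyl ring, and two to hydrogens. O7 is terminal, bonded to C4 alone. Along the chain the order is O7, C4, N2, Si6. What is new on the right: O7 now bridges C4 and Si6, C4-O7 drops to a single bond, and N2-C4 rises to a double bond. N2 now bears C4 and its methyl group alone. Electronic energies in the gas phase, barriers from the reactant at its lowest located minimum; both levels on geometries from B3LYP-D3(BJ)/def2-SVP. This step's barrier is 14.3 kcal/mol at B3LYP-D3(BJ)/def2-SVP and 13.6 kcal/mol at B3LYP-D3(BJ)/def2-TZVP: it moves by -0.7 kcal/mol. Among the 185 steps of its class computed alike the median move is -0.5 kcal/mol; between -0.9 kcal/mol and -0.2 kcal/mol lie eight of ten: this step lies inside that span. What carries over to a next step computed alike is the barrier at B3LYP-D3(BJ)/def2-SVP plus the class's median, with an allowance of 0.4 kcal/mol, as an estimate of the barrier at B3LYP-D3(BJ)/def2-TZVP: of the steps counted, eight of ten or more bear that out. This step's own barriers, 14.3 kcal/mol at B3LYP-D3(BJ)/def2-SVP and 13.6 kcal/mol at B3LYP-D3(BJ)/def2-TZVP, differ by 0.7 kcal/mol; the class's median added gives a sum of 13.8 kcal/mol, 0.2 kcal/mol away: within the allowance. This step belongs to the 185 steps counted.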